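Which bonds change in the step `[H]/N=[CH:8]/[C@@H:9](O)[CH2:4][NH:1]C>>O[CH:9]=[CH2:4].[H]/N=[CH:8]/[NH:1]C`, and how high is its barrier? In the reactant `[H]/N=[CH:8]/[C@@H:9](O)[CH2:4][NH:1]C`, C8 carries an imine group with one hydrogen on its nitrogen, C9 next to it is a stereocentre with a hydroxyl group and one hydrogen, C4 is a methylene group, and N1 is an amine nitrogen with one hydrogen and a methyl group. A class here gathers steps in which the same bonds change; in this step a carbon-nitrogen bond forms, a carbon-carbon bond breaks, a carbon-nitrogen bond breaks and a carbon-carbon single bond becomes a double bond; its fellow members are steps that start from one molecule, from two public data sets, recomputed here. The sorting looks at the changing bonds and at which of them share an atom, at nothing beyond in the molecule; the members hold up to 10 non-hydrogen atoms. The four reacting atoms make up the chain C8, C9, C4, N1 of this one molecule, and N1 and C8 stand three bonds apart along it. N1-C8 forms between the amine nitrogen and the imine carbon. C9-C8 and C4-N1 break; these two bonds share no atom, and C9-C4 lies between them and rises to a double bond. At the saddle point, N1, C8, C9 and C4 form a ring of four atoms. One molecule gives two: ethenol `[CH2:4]=[CH:9]O`, in which the hydroxyl-bearing C9 is now a doubly bonded carbon and no stereocentre, and the formamidine `[H]/N=[CH:8]/[NH:1]C`, in which C8 now bears N1 with its methyl group. Both barriers are electronic energies in the gas phase, counted from the minimum at the reactant end of the path, on geometries from B3LYP-D3(BJ)/def2-SVP. At B3LYP-D3(BJ)/def2-SVP this step's barrier is 64.9 kcal/mol, at ωB97M-V/def2-TZVP 69.1 kcal/mol: a move by +4.2 kcal/mol. Eight of ten of the 419 steps of its class computed alike show a move between +0.7 kcal/mol and +7.7 kcal/mol, with a median of +3.8 kcal/mol: this step lies inside that span. Here the allowance outweighs the class's median move, +3.8 kcal/mol; the barrier at ωB97M-V/def2-TZVP of a next step computed alike is estimated by its barrier at B3LYP-D3(BJ)/def2-SVP with the class's median added, give or take 3.9 kcal/mol: the sum lay that near in eight of ten or more of the steps counted. Left as it stands, this step's 64.9 kcal/mol at B3LYP-D3(BJ)/def2-SVP lies 4.2 kcal/mol from its barrier at ωB97M-V/def2-TZVP; adding the median gives 68.7 kcal/mol and leaves 0.4 kcal/mol: within the allowance. The 419 steps counted include this step.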